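Start with what sits on the reacting atoms in `C/[N+:4]([O-:9])=[CH:1]/C1CC1.CO[C:8]#[C:3]C>>CO[C:8]1=[C:3](C)[O:9][N:4](C)[C@H:1]1C1CC1`. On the left, C1 carries a cyclopropyl group and a hydrogen and is double-bonded to N4, which bears a formal positive charge, a methyl group and O9 with its formal negative charge. In the alkyne, C8 carries a methoxy group and C3 a methyl group. What must change? C1-C8 forms, O9-C3 forms, C1-N4 drops to a single bond, C3-C8 drops to a double bond, and a five-membered ring closes.

As drawn, from left to right, this step is a 1,3-dipolar cycloaddition of a nitrone to an alkyne.

What would you have guessed from the drawing alone? The forecaster reasoned that the methoxy group pushed electron density toward C3. It assumed that C1 was the electrophilic end and O9 the nucleophilic end of the nitrone. It argued that the matched pairing would join C1 to C3 and O9 to C8. The drawn orientation was thought to gain less from charge transfer. A barrier above that of the matched orientation was expected. For the reaction energy, the forecaster reasoned that trading two pi bonds for two sigma bonds would be strongly exothermic. It thought that the weak nitrogen-oxygen single bond would take some of that back.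

So how high is the climb? For everything that comes next, unless the sentence names something else, read every energy as electronic energy at ωB97M-V/def2-TZVP on geometries from B3LYP-D3(BJ)/def2-SVP in the gas phase and every barrier as measured from the separated molecules. The calculation finds a barrier that comes to 13.9 kcal/mol above the separated molecules, in electronic energy at ωB97M-V/def2-TZVP//B3LYP-D3(BJ)/def2-SVP in the gas phase.

The blind forecast of 20.0 kcal/mol for the barrier in electronic energy above the separated molecules at ωB97M-V/def2-TZVP//B3LYP-D3(BJ)/def2-SVP in the gas phase proved 6.1 kcal/mol too high.

Now keep the same saddle point and change the kind of energy. Next on your list stands a barrier that comes to 14.9 kcal/mol above the separated molecules, in electronic energy with zero-point energy at ωB97M-V/def2-TZVP//B3LYP-D3(BJ)/def2-SVP in the gas phase. Then comes a barrier that comes to 14.2 kcal/mol above the separated molecules, in enthalpy at ωB97M-V/def2-TZVP//B3LYP-D3(BJ)/def2-SVP in the gas phase. What do you read once you go over to free energy? There you meet a barrier that comes to 29.2 kcal/mol above the separated molecules, in free energy (harmonic, 1 atm) at ωB97M-V/def2-TZVP//B3LYP-D3(BJ)/def2-SVP in the gas phase. Change the treatment of the low modes and you have a barrier that comes to 28.9 kcal/mol above the separated molecules, in free energy (low modes after Grimme, 1 atm) at ωB97M-V/def2-TZVP//B3LYP-D3(BJ)/def2-SVP in the gas phase.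

One more choice remains. The standard state of a dissolved species is a fixed reference concentration, the molar one, at which each molecule's free energy is quoted. Take that reference and the harmonic treatment gives a barrier that comes to 27.3 kcal/mol above the separated molecules, in free energy (harmonic, 1 M) at ωB97M-V/def2-TZVP//B3LYP-D3(BJ)/def2-SVP in the gas phase. The treatment of the low modes then gives a barrier that comes to 27.0 kcal/mol above the separated molecules, in free energy (low modes after Grimme, 1 M) at ωB97M-V/def2-TZVP//B3LYP-D3(BJ)/def2-SVP in the gas phase.

Where does the step lead? The path ends at a reaction energy of -46.3 kcal/mol between the minima at the two ends of the path, in electronic energy at ωB97M-V/def2-TZVP//B3LYP-D3(BJ)/def2-SVP in the gas phase. The same path shows a reaction energy of -41.7 kcal/mol between the minima at the two ends of the path, in electronic energy at B3LYP-D3(BJ)/def2-SVP in the gas phase. The two sides show a reaction energy of -54.7 kcal/mol between the separate, relaxed molecules of the two sides, in electronic energy at ωB97M-V/def2-TZVP//B3LYP-D3(BJ)/def2-SVP in the gas phase.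

The blind forecast of -44.0 kcal/mol for the reaction energy in electronic energy between the separate, relaxed molecules of the two sides at ωB97M-V/def2-TZVP//B3LYP-D3(BJ)/def2-SVP in the gas phase proved 10.7 kcal/mol too high.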